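`CO[C:8]([CH:4]=[CH2:5])=[CH2:2].N#C/[CH:9]=[CH:1]/Cl`

Student: Looking only at the two drawn molecules, how high a barrier and what kind of transition state would one name for this ring closure, and how does that compare with the calculation?

Tutor: Begin where the forecaster began. On seeing the structures, the forecaster thought of a cycloaddition in which both new bonds would form in one step. The forecaster reasoned that the methoxy group on C8 would push electron density onto the four-carbon molecule, and that the oxygen lone pair would send it chiefly to C2, the end attached to C8. The forecaster judged that the cyano group would pull density out of the two-carbon molecule, and that C1 would be its electrophilic end. These two ends were expected to approach each other sooner, so C2-C1 should be the shorter contact at the transition state and C5-C9 should stay considerably longer. The forecaster thought that the chlorine on C1 would keep this difference from being extreme. For the barrier, the forecaster argued that a cyano group on one side and a methoxy group on the other should make it moderate. The forecaster pictured both new bonds as still distant from their final lengths, so it expected an early transition state.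

Now the names, and what the drawing itself says. In what follows, partner A is `[CH2:5]=[CH:4][C:8](=[CH2:2])OC`, which bears C2, C4, C5 and C8, and partner B is `N#C/[CH:9]=[CH:1]/Cl`, which bears C1 and C9. The whole step is `CO[C:8]([CH:4]=[CH2:5])=[CH2:2].N#C/[CH:9]=[CH:1]/Cl>>CO[C:8]1=[CH:4][CH2:5][C@@H:9](C#N)[C@H:1](Cl)[CH2:2]1`. C5-C9 forms and C2-C1 forms, and this closes a six-membered carbon ring. In the drawn product C4-C8 rises to a double bond, while C5-C4, C8-C2 and C9-C1 each drop to a single bond. The reacting atoms make a ring of six atoms at the transition state, and its shape is endo.

Take the geometry of the saddle point, one bond at a time. The optimised structure has C5-C9 measuring 2.51 Å at the transition state. On that contact, the forecast of 2.45 Å for C5-C9 was 0.06 Å too short, which counts as a hit. Its neighbour across the ring appears as C2-C1 measuring 2.09 Å. For this second distance, the forecast of 2.15 Å for C2-C1 was 0.06 Å too long, which counts as a hit. As a yardstick, the finished ring shows C5-C9 measuring 1.56 Å at the product end of the path and C2-C1 measuring 1.53 Å.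

Next comes the height of the climb, which needs a convention. Throughout, energies are given in electronic energy with zero-point energy at PBE0-D3(BJ)/def2-TZVP//B3LYP-D3(BJ)/def2-SVP in the gas phase, unless something else is named, and a barrier is counted from the separated molecules. The choice of functional matters to the value: the barrier in electronic energy with zero-point energy above the separated molecules in the gas phase, always with the saddle point and the minima on both sides as optimised at B3LYP-D3(BJ)/def2-SVP, comes to 14.3 kcal/mol at B3LYP-D3(BJ)/def2-SVP, 19.1 kcal/mol at M06-2X/6-311+G(d,p), 20.6 kcal/mol at ωB97X-D/6-311+G(d,p), 22.7 kcal/mol at ωB97X-D/def2-TZVP and 15.8 kcal/mol at PBE0-D3(BJ)/def2-TZVP. The blind forecast of 18.0 kcal/mol for the barrier in electronic energy with zero-point energy above the separated molecules at PBE0-D3(BJ)/def2-TZVP//B3LYP-D3(BJ)/def2-SVP in the gas phase was 2.2 kcal/mol too high.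

What remains is how far along the saddle point lies, and that calls for bond orders. Here by bond order is meant the Wiberg bond order in the IAO basis, by charge the IAO charge, at B3LYP-D3(BJ)/def2-SVP. Counted this way, C5-C9 has covered 24% of the way to its product bond order at the transition state, and C2-C1 has covered 46% of the way to its product bond order. In the calculation, the two forming bonds have made 35% of their change in bond order on average. As to the position on the path, the blind forecast that the transition state would be early holds: the transition state is early.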